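`C[C:9](=O)/[C:2](C)=[N:8]\[CH:1]=[C:3]=[NH:7]`

Two bonds carry this step: C9-C3 forms and C9-C2 breaks. In the reactant `C[C:9](=O)/[C:2](C)=[N:8]\[CH:1]=[C:3]=[NH:7]` the acetyl carbon C9 is attached to C2, the imine carbon that also bears a methyl group and is doubly bonded to N8. N8 is linked through C1 to C3, and C3 ends the chain with a double bond to the nitrogen N7, which bears a hydrogen. In the product `[H]/[N:7]=[C:3](\[C:9](C)=O)[CH:1]=[N+:8]=[C-:2]C` the acetyl group stands on C3. As drawn, C1-C3 drops to a single bond and C1-N8 rises to a double bond. C2 keeps its methyl group and its double bond to N8, with a formal negative charge on C2 and a formal positive charge on N8. The acetyl group thus passes from one end of the chain C2, N8, C1, C3 to the other. At the saddle point, five of the six labelled atoms form a ring, and one of the changing bonds lies outside that ring.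

The drawn structures give the connectivity and the formal charges, but no energy. How high is the barrier for moving an acetyl group along this chain? What does the product, with its separated formal charges, cost against the reactant? And by how much does each number differ from one level of theory to another?

The convention comes before any energy: barriers are counted from the minimum at the reactant end of the path; unless something else is named they are given in electronic energy, in the gas phase, at B3LYP-D3(BJ)/def2-SVP. The saddle point and the minima on both sides were optimised at that level, and every other level enters as a single point on those structures. For the migration the calculation finds a barrier in electronic energy above the minimum at the reactant end of the path at B3LYP-D3(BJ)/def2-SVP in the gas phase that comes to 36.3 kcal/mol. Across the step it yields an 8.2 kcal/mol reaction energy in electronic energy between the minima at the two ends of the path at B3LYP-D3(BJ)/def2-SVP in the gas phase.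

The second level is named like the geometry's own apart from the dispersion term. Its result is a barrier in electronic energy above the minimum at the reactant end of the path at B3LYP/def2-SVP//B3LYP-D3(BJ)/def2-SVP in the gas phase that comes to 36.8 kcal/mol. Set against the starting value, in electronic energy in the gas phase, the change from B3LYP-D3(BJ)/def2-SVP to B3LYP/def2-SVP//B3LYP-D3(BJ)/def2-SVP moves the barrier, counted from the minimum at the reactant end of the path, by 0.5 kcal/mol, which counts as about the same. The accompanying quantity is a 7.2 kcal/mol reaction energy in electronic energy between the minima at the two ends of the path at B3LYP/def2-SVP//B3LYP-D3(BJ)/def2-SVP in the gas phase.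

The remaining two levels share a basis set that is not that of the geometry. One of them returns a barrier in electronic energy above the minimum at the reactant end of the path at M06-2X/def2-TZVP//B3LYP-D3(BJ)/def2-SVP in the gas phase that comes to 41.3 kcal/mol. Here in electronic energy in the gas phase, the change from B3LYP-D3(BJ)/def2-SVP to M06-2X/def2-TZVP//B3LYP-D3(BJ)/def2-SVP raises the barrier, counted from the minimum at the reactant end of the path, by 5.0 kcal/mol. Between the two minima stands a 13.4 kcal/mol reaction energy in electronic energy between the minima at the two ends of the path at M06-2X/def2-TZVP//B3LYP-D3(BJ)/def2-SVP in the gas phase.

The other has a barrier in electronic energy above the minimum at the reactant end of the path at ωB97M-V/def2-TZVP//B3LYP-D3(BJ)/def2-SVP in the gas phase that comes to 39.1 kcal/mol, alongside a 14.7 kcal/mol reaction energy in electronic energy between the minima at the two ends of the path at ωB97M-V/def2-TZVP//B3LYP-D3(BJ)/def2-SVP in the gas phase. For this one saddle point, in electronic energy in the gas phase, the change from B3LYP-D3(BJ)/def2-SVP to ωB97M-V/def2-TZVP//B3LYP-D3(BJ)/def2-SVP raises the barrier, counted from the minimum at the reactant end of the path, by 2.8 kcal/mol.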